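`C[C:4](=O)[O:5]/[CH:8]=[CH:3]\[C:7](c1cccc(F)c1)=[O:9]>>C[C:4](=O)[O:9]/[C:7](c1cccc(F)c1)=[CH:3]\[CH:8]=[O:5]`

`C[C:4](=O)[O:5]/[CH:8]=[CH:3]\[C:7](c1ccccn1)=[O:9]>>C[C:4](=O)[O:9]/[C:7](c1ccccn1)=[CH:3]\[CH:8]=[O:5]`

The pair shown is made of two reactions of a single class: from left to right as drawn, a 1,5-shift of an acyl group between the two oxygens of an enol ester of a 1,3-dicarbonyl compound each time.

The 3-fluorophenyl member and the 2-pyridyl member share one reacting frame: the acyl group with its carbonyl carbon C4, the chain of C7, C3 and C8, and the oxygens O5 and O9. On the left-hand side of each reaction stands an enol ester: C4 is bound to O5, O5 to C8, C8 is double-bonded to C3, and C3 is bound to C7, a ketone carbon with O9 as its carbonyl oxygen. On the right-hand side stands its isomer: C4 is bound to O9, O9 to C7, C7 is double-bonded to C3, and C3 is bound to C8, an aldehyde carbon with O5 as its carbonyl oxygen. The new bond O9-C4 forms, and O5-C4 breaks. C7-C3 rises to a double bond, and C8-O5 rises to a double bond. O9-C7 drops to a single bond, and C3-C8 drops to a single bond. The one changed group is the ring on C7: a 3-fluorophenyl group in the 3-fluorophenyl member, a 2-pyridyl group in the 2-pyridyl member. On each side of each reaction this ring stands directly on C7, an atom whose bonds change. In the 2-pyridyl group the ring nitrogen is a direct neighbour of the ring carbon bound to C7; in the 3-fluorophenyl group the fluorine stands at ring position three, counted from that carbon.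

The structures of reactants and products were optimised once, at B3LYP-D3(BJ)/def2-SVP, and both levels use them; a reaction energy is, for both members, the difference between the reactant and the product, each at its lowest located minimum, left-hand side subtracted from right-hand side; reaction energies are ranked with their signs, the more negative being the lower, and not ranked at 1.0 kcal/mol or less apart; neither the kind of energy nor the medium changes: each number is an electronic reaction energy in the gas phase.

Taken at B3LYP/def2-SVP, the reaction energy is 1.6 kcal/mol in the 3-fluorophenyl member's case and 4.2 kcal/mol in the 2-pyridyl member's: a difference of 2.6 kcal/mol, and the 3-fluorophenyl member lies lower.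

At B3LYP-D3(BJ)/def2-SVP the 3-fluorophenyl member shows a reaction energy of 1.3 kcal/mol, the 2-pyridyl member one of 2.0 kcal/mol; the two differ by 0.7 kcal/mol: too close to call.

Subtracting the 3-fluorophenyl member's reaction energy from the 2-pyridyl member's gives the energy of a formal exchange: the 2-pyridyl member's reaction forwards, the 3-fluorophenyl member's backwards.

Between B3LYP/def2-SVP and B3LYP-D3(BJ)/def2-SVP the shifts in reaction energy are -0.3 kcal/mol for the 3-fluorophenyl member, -2.2 kcal/mol for the 2-pyridyl member; the difference between the two changes by 1.9 kcal/mol, from +2.6 kcal/mol to +0.7 kcal/mol.

The count for this class covers 311 pairs built from 235 reactions: the median sizes are 0.6 kcal/mol for the shift of a reaction energy and 0.3 kcal/mol for the change of a difference; in eight pairs out of ten the change stays at 1.0 kcal/mol or less; a lower member is named at B3LYP/def2-SVP in 104 pairs; at B3LYP-D3(BJ)/def2-SVP that member stays lower in 61, gives way in 2, and the call is too close in 41; that count includes this pair.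

On a further pair from this class, estimate the difference at B3LYP-D3(BJ)/def2-SVP by the one at B3LYP/def2-SVP; eight times out of ten the two lie within 1.0 kcal/mol; the lower member stays the lower in 61 of 104 pairs that can be ranked; the 0.3 kcal/mol of a difference compares with 0.6 kcal/mol for a reaction energy on its own: at least double; the counts compare one setting with the other and give no verdict on either level.

Held against that rule, this pair's difference changes by 1.9 kcal/mol, outside the rule's 1.0 kcal/mol; at B3LYP/def2-SVP the lower reaction energy belongs to the 3-fluorophenyl member; at B3LYP-D3(BJ)/def2-SVP the call is too close.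

How often such an estimate holds was counted on some computed cases of the class; for further cases it may hold less often.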